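What does the step below do to its bonds, and what margin belongs on a further step of its class?

The reaction as drawn, `COc1ccc([N:7]2[CH2:1][CH2:8][C:9]2=O)cc1>>COc1ccc([N:7]=[C:9]=O)cc1.[CH2:1]=[CH2:8]`, places a para-methoxyphenyl group on N7 and a carbonyl oxygen on C9, while C1 and C8 are methylene carbons with two hydrogens each. The step drawn here, read from left to right, is a [2+2] cycloreversion of a beta-lactam to an alkene and an isocyanate.

The reactant `COc1ccc([N:7]2[CH2:1][CH2:8][C:9]2=O)cc1` is the beta-lactam, and it holds a four-membered ring of one nitrogen and three carbons. Within that ring N7 is bonded to C1, C1 to C8, C8 to C9, and C9 to N7.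

Two molecules stand on the product side. The first, `COc1ccc([N:7]=[C:9]=O)cc1`, is the isocyanate, whose chain runs from N7 through C9 to the oxygen. The second, `[CH2:1]=[CH2:8]`, is ethene, and its two carbons are C1 and C8.

Two bonds break: C8-C9 and C1-N7. The bond C8-C1 rises to a double bond in ethene. The bond N7-C9 rises to a double bond in the isocyanate. C9 then carries two double bonds, one to N7 and one to oxygen.

By reaction energy is meant the difference between the separate, relaxed molecules of the two sides; only the level of the energy changes: the geometries are those of B3LYP-D3(BJ)/def2-SVP; electronic energies in the gas phase are used throughout. For this step the calculation gives a reaction energy of 18.2 kcal/mol at M06-2X/def2-TZVP and of 19.9 kcal/mol at ωB97M-V/def2-TZVP: a shift of +1.7 kcal/mol. For this class (46 counted steps), the median shift is +2.5 kcal/mol and eight of ten fall between +1.6 kcal/mol and +3.2 kcal/mol; this step is among those counted and lies inside that span. For a further step of this class, the reaction energy at ωB97M-V/def2-TZVP is estimated as the one at M06-2X/def2-TZVP plus 2.5 kcal/mol, usually to within 0.9 kcal/mol, that span's farthest reach from its median; the margin tells how well the one level can stand in for the other in this class, not how accurate either is. For this step the rule yields 18.2 kcal/mol plus 2.5 kcal/mol, that is 20.7 kcal/mol; at ωB97M-V/def2-TZVP the calculation gives 19.9 kcal/mol, 0.8 kcal/mol away, inside the margin.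

How often such an estimate holds was counted on some computed cases of the class; for further cases it may hold less often.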